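Let's start at the reactant end of the path, and I want you to keep the whole reaction in front of you: `C/C(Cl)=[C:2](/[NH3+:4])[O-:5].[OH2:7]>>C/C(Cl)=[C:2](/[NH2:4])[OH:5].[OH2:7]`. As drawn, from left to right, this step is a proton transfer step of an addition of a nitrogen nucleophile to a heterocumulene (the proton moves in the zwitterion over one relay molecule). Read the left side with me. C2 carries N4 and O5 and is joined by a double bond to the carbon that bears the chlorine and the methyl group. N4 holds H4 and bears a positive formal charge, and O5 bears a negative one. The other molecule is water: O7 carries H7 and one further hydrogen.

Now read the right side. O5 carries the former H7, N4 is neutral, and you find the former H4 on O7, so both formal charges are gone. Follow the two named hydrogens and you have the whole drawn change: H7 goes from O7 to O5, and H4 goes from N4 to O7. Two bonds form, H4-O7 and O5-H7, and two bonds break, H4-N4 and O7-H7. Notice what this does to the water molecule: you get a water molecule back, with H4 where H7 stood. The double bond at C2, the chlorine and the methyl group are drawn alike on both sides.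

The drawing stops there, and the calculation takes over. To follow the four bonds you need two conventions. Bond orders are Wiberg bond orders in the IAO basis. Unless something else is named, an energy here is an electronic energy at B3LYP-D3(BJ)/ma-def2-SVP (with p functions on hydrogen) in a conductor-like polarizable continuum model of water, and a barrier is counted from the complex of the two partners; the geometries were optimised in that medium too.

Where does the transition state lie? The transition state lies at 37% of the stretch of the path in which the bonds change. And how far have the bond changes come there? Judged by how far the bond changes have come at the transition state, 47% on average (under 40% early, over 60% late), the transition state is central; the per cent of the stretch says where it lies on the way, which is another measure. How high does it stand? The calculation gives a 9.1 kcal/mol barrier in electronic energy above the complex of the two partners at B3LYP-D3(BJ)/ma-def2-SVP (with p functions on hydrogen) in a conductor-like polarizable continuum model of water. Right beside it stands a 9.9 kcal/mol barrier in electronic energy above the complex of the two partners at ωB97M-V/def2-TZVP//B3LYP-D3(BJ)/ma-def2-SVP (with p functions on hydrogen) in a conductor-like polarizable continuum model of water.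

Now the hydrogens. In what order do O5-H7 and O7-H7 change? Along the path O5-H7 and O7-H7 change together. And how do H4-O7 and H4-N4 stand against each other at the transition state? At the transition state, H4-O7 and H4-N4 are about equally far along.

Now look at the two bonds at O7, H4-O7 and O7-H7. 51% into the stretch of the path in which the bonds change, the electronic energy at B3LYP-D3(BJ)/ma-def2-SVP (with p functions on hydrogen) in a conductor-like polarizable continuum model of water stands at 2.7 kcal/mol above the complex of the two partners; H4-O7 is 1.03 Å long (bond order 0.63), O5-H7 is 1.02 Å long (0.65), H4-N4 is 1.52 Å long (0.25), O7-H7 is 1.47 Å long (0.22). Then turn to O5-H7 and H4-N4. 100% into that stretch the energy stands at -3.2 kcal/mol; H4-O7 is 0.99 Å long (bond order 0.76), O5-H7 is 0.99 Å long (0.74), H4-N4 is 1.89 Å long (0.11), O7-H7 is 1.76 Å long (0.12). The point at 100% of that stretch is not the path's end: its energy stands 2.5 kcal/mol above the minimum at the product end of the path. In the calculation, the step comes out with a reaction energy of -5.7 kcal/mol in electronic energy between the minima at the two ends of the path at B3LYP-D3(BJ)/ma-def2-SVP (with p functions on hydrogen) in a conductor-like polarizable continuum model of water.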